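If the methylthio group on the alkene is exchanged for a methoxy group, what happens in the ring closure with `CCCC#[N+][S-]`?

Which quantity at the transition state goes along with the barrier in this pair? That is where we are heading, and we can get there by reading the structures in order.

Here is the methylthio reaction with its atoms labelled: `CCC[C:3]#[N+:7][S-:4].CS[CH:9]=[CH2:8]>>CCC[C:3]1=[N:7][S:4][CH2:8][C@@H:9]1SC`. The chain carbon C3 is joined to N7, and N7 carries S4. In the partner, C9 and C8 are doubly bonded; C9 bears the group, and C8 is a methylene end. Two bonds form, C3-C9 and S4-C8, and they close a ring of C3, N7, S4, C8 and C9, while C9-C8 drops to a single bond and C3-N7 drops from a triple to a double bond. The methoxy partner, `[CH2:8]=[CH:9]OC`, differs from the methylthio partner, `[CH2:8]=[CH:9]SC`, in one place: the atom linking the methyl group to C9 is oxygen in place of sulfur. The group stands directly on C9, an atom that takes on a new bond, and S4-C8 forms at the neighbouring carbon.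

Three things are open. How high is each barrier? How long is C3-C9, the bond at the changed atom, in each transition state? And what charge sits on C9 and on C8?

What follows is electronic energy at ωB97M-V/def2-TZVP on geometries from B3LYP-D3(BJ)/def2-SVP in the gas phase wherever nothing else is named, with each barrier counted from the separated molecules. Turning to the barrier itself, from the methylthio member to the methoxy member the barrier in electronic energy above the separated molecules at ωB97M-V/def2-TZVP//B3LYP-D3(BJ)/def2-SVP in the gas phase goes up by 2.2 kcal/mol, from 10.9 kcal/mol to 13.1 kcal/mol.

Next we look inside each transition state. The bond orders are of Wiberg's kind, in the IAO basis and the charges are IAO charges, at B3LYP-D3(BJ)/def2-SVP. As for the position on the path, the transition state is early in both members. The bond at the changed atom comes up next, and here C3-C9 at the transition state of the methylthio member, 2.22 Å, is longer than that bond at the transition state of the methoxy member, 2.15 Å. Then come the other new bond and the atoms of the unchanged molecule, and here the two members are about the same in the S4-C8 distance, the charge on C3 and the charge on S4, all at the transition state. How evenly do the two new bonds change in the methylthio member? C3-C9 and S4-C8 are about equally far along at the transition state of the methylthio member. At the end of the step, the reaction energy in electronic energy between the separate, relaxed molecules of the two sides at ωB97M-V/def2-TZVP//B3LYP-D3(BJ)/def2-SVP in the gas phase for the methylthio member, -48.8 kcal/mol, is lower than that for the methoxy member, -45.4 kcal/mol.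

That leaves the two alkene carbons. On the carbon bearing the group, the charge on C9 at the transition state of the methoxy member, 0.03 e, is more positive than that at the transition state of the methylthio member, -0.27 e. On the methylene end, the charge on C8 at the transition state of the methylthio member, -0.29 e, is more positive than that at the transition state of the methoxy member, -0.34 e.

Which of these charges goes along with the barrier in this pair?

In this pair the lower barrier in electronic energy above the separated molecules at ωB97M-V/def2-TZVP//B3LYP-D3(BJ)/def2-SVP in the gas phase goes with the less negative charge on C8 at the transition state.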